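`c1ccc(C[N:2]=[N+:1]=[N-:9])cc1.FC(F)(F)[C:4]#[CH:5]`

N2 carries the benzyl group, C4 carries the trifluoromethyl group and C5 carries one hydrogen: I read all that off `c1ccc(C[N:2]=[N+:1]=[N-:9])cc1.FC(F)(F)[C:4]#[CH:5]>>FC(F)(F)[c:4]1[n:2](Cc2ccccc2)[n:1][n:9][cH:5]1`. N9 carries no group at all. N2 and N9 are the two ends of the azide, with N1 between them. Two bonds form: N2-C4 and N9-C5. So a ring closes across the alkyne. The product ring has five atoms, three of them nitrogen. I also see the benzyl and trifluoromethyl groups end up on neighbouring ring atoms.

The step drawn here, read from left to right, is a 1,3-dipolar cycloaddition of an azide to an alkyne.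

I have a blind forecast beside me, so I go through its reasoning. The forecaster reasoned that the trifluoromethyl group made the alkyne strongly electron-poor. It expected a barrier clearly below that of an unactivated alkyne. It also expected the two neighbouring groups to make the approach somewhat harder. For the energy of the whole step, the forecaster argued that two pi bonds would be traded for two new sigma bonds and a stable ring. It judged the step strongly exothermic.

Now I need an energy, and I fix the terms first. The level is ωB97M-V/def2-TZVP//B3LYP-D3(BJ)/def2-SVP in the gas phase, the energies are given in electronic energy and a barrier is counted from the separated molecules, unless something else is named. The calculation gives a barrier of 14.5 kcal/mol above the separated molecules, in electronic energy at ωB97M-V/def2-TZVP//B3LYP-D3(BJ)/def2-SVP in the gas phase. The blind forecast of 20.0 kcal/mol for the barrier in electronic energy above the separated molecules at ωB97M-V/def2-TZVP//B3LYP-D3(BJ)/def2-SVP in the gas phase turned out 5.5 kcal/mol too high.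

That bare number is my base, and I walk on from it. Zero-point energy is my first stop, and there I find a barrier of 15.2 kcal/mol above the separated molecules, in electronic energy with zero-point energy at ωB97M-V/def2-TZVP//B3LYP-D3(BJ)/def2-SVP in the gas phase. Enthalpy comes next, with a barrier of 14.9 kcal/mol above the separated molecules, in enthalpy at ωB97M-V/def2-TZVP//B3LYP-D3(BJ)/def2-SVP in the gas phase. Then I turn to free energy and write down a barrier of 27.3 kcal/mol above the separated molecules, in free energy (harmonic, 1 atm) at ωB97M-V/def2-TZVP//B3LYP-D3(BJ)/def2-SVP in the gas phase.

The soft vibrations get one more treatment. In Grimme's scheme each vibration's entropy lies between that of a harmonic oscillator and that of a free rotor, the softer vibrations standing closer to the rotor, while zero-point energy and enthalpy stay harmonic. With that scheme I get a barrier of 28.4 kcal/mol above the separated molecules, in free energy (low modes after Grimme, 1 atm) at ωB97M-V/def2-TZVP//B3LYP-D3(BJ)/def2-SVP in the gas phase.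

The standard state is the last thing I switch. The harmonic treatment now gives a barrier of 25.4 kcal/mol above the separated molecules, in free energy (harmonic, 1 M) at ωB97M-V/def2-TZVP//B3LYP-D3(BJ)/def2-SVP in the gas phase. Grimme's scheme gives a barrier of 26.5 kcal/mol above the separated molecules, in free energy (low modes after Grimme, 1 M) at ωB97M-V/def2-TZVP//B3LYP-D3(BJ)/def2-SVP in the gas phase.

That settles the climb, so I go on to where the step leads. The path ends with a -75.2 kcal/mol reaction energy between the minima at the two ends of the path, in electronic energy at ωB97M-V/def2-TZVP//B3LYP-D3(BJ)/def2-SVP in the gas phase. I also note a -73.8 kcal/mol reaction energy between the minima at the two ends of the path, in electronic energy at B3LYP-D3(BJ)/def2-SVP in the gas phase. Then I take a -79.6 kcal/mol reaction energy between the separate, relaxed molecules of the two sides, in electronic energy at ωB97M-V/def2-TZVP//B3LYP-D3(BJ)/def2-SVP in the gas phase. The blind forecast of -60.0 kcal/mol for the reaction energy in electronic energy between the separate, relaxed molecules of the two sides at ωB97M-V/def2-TZVP//B3LYP-D3(BJ)/def2-SVP in the gas phase turned out 19.6 kcal/mol too high.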